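State which bonds change in the step `CC(C)/[CH:5]=[S+:9]/[O-:7].CCO[C:3]#[CH:6]>>CCO[C:3]1=[CH:6][C@H:5](C(C)C)[S:9][O:7]1`, in which partner A is `CC(C)/[CH:5]=[S+:9]/[O-:7]`, which bears C5, O7 and S9, and partner B is `[CH:6]#[C:3]OCC`, which bears C3 and C6, how far they have come at the transition state, and how high the barrier is.

Partner A brings the HOMO of partner A at -6.6 eV at B3LYP-D3(BJ)/def2-SVP and the LUMO of partner A at -1.9 eV at B3LYP-D3(BJ)/def2-SVP. Partner B brings the HOMO of partner B at -6.5 eV at B3LYP-D3(BJ)/def2-SVP and the LUMO of partner B at 1.3 eV at B3LYP-D3(BJ)/def2-SVP. Which filled orbital stands nearer to an empty orbital across the pair? The gap from the HOMO of partner B to the LUMO of partner A at B3LYP-D3(BJ)/def2-SVP, 4.6 eV, is smaller than the gap from the HOMO of partner A to the LUMO of partner B at B3LYP-D3(BJ)/def2-SVP, 8.0 eV. Which partner actually gives electrons remains a question for the transition state.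

The step drawn here, read from left to right, is a 1,3-dipolar cycloaddition of a sulfine (a thiocarbonyl oxide) to an alkyne. This sulfine has two forms, and this step starts from the one with the larger group on carbon across from the oxygen; its barrier and reaction energy count from that form alone.

Now the drawn structures. In partner A, C5 bears the isopropyl group and one hydrogen and is double-bonded to S9, and S9 bears O7, with a formal positive charge on S9 and a formal negative charge on O7. In partner B, C3 bears the ethoxy group, C6 bears one hydrogen, and the two are joined by a triple bond. Two bonds form, C5-C6 and O7-C3, and they close a five-membered ring made of C3, C6, C5, S9 and O7. In the product, C5-S9 is a single bond and C6-C3 is a double bond, with the ethoxy group still on C3 and the isopropyl group still on C5. Three questions are open. Which new bond changes first, does the path pause at an intermediate, and what does it cost to bend each partner into shape?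

Charges are IAO charges and bond orders are Wiberg bond orders in the IAO basis, at B3LYP-D3(BJ)/def2-SVP. At the transition state the reacting atoms form a ring of five atoms. The optimised structure has lengths of 2.10 Å for C5-C6 and 2.56 Å for O7-C3 at the transition state, and the saddle point carries a single imaginary frequency of 363i cm-1. How is that motion shared between the new bonds? Of the stretching of the two forming bonds in the imaginary mode, C5-C6 makes up 70%. As for the sequence, along the path C5-C6 changes before O7-C3. The bond order of C5-C6 at the transition state, 0.39, is larger than that of O7-C3, 0.17. How far has each come? C5-C6 has covered 38% of the way to its product bond order at the transition state, and O7-C3 has covered 16% of the way to its product bond order. The two forming bonds have made 27% of their change in bond order on average, and the saddle point is early. Among the bonds already present, the saddle point has C5-S9 with a bond order of 1.32 at the transition state, C6-C3 with a bond order of 2.35 and S9-O7 with a bond order of 1.13. Does an intermediate interrupt the path? Along the path the bonds change in one stage.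

Which partner gives electrons at this point? Partner B has given up 0.13 e of charge at the transition state, and partner A has taken up 0.13 e of charge at the transition state.

The energies remain. Energies are given in electronic energy at ωB97X-D/def2-TZVP//B3LYP-D3(BJ)/def2-SVP in the gas phase and a barrier is counted from the complex of the two partners, unless something else is named. What does the bending cost, and what does the contact between the partners return? In the calculation, the 13.2 kcal/mol of electronic energy to distort partner A, the 9.6 kcal/mol of electronic energy to distort partner B and the electronic interaction energy of -16.5 kcal/mol between them add up to the barrier of 6.3 kcal/mol in electronic energy above the separated molecules at B3LYP-D3(BJ)/def2-SVP in the gas phase. How high is the climb from the complex? The calculation gives a barrier of 23.5 kcal/mol above the complex of the two partners, in electronic energy at ωB97X-D/def2-TZVP//B3LYP-D3(BJ)/def2-SVP in the gas phase. Where does the step end? The computed path closes with a reaction energy of -57.0 kcal/mol between the minima at the two ends of the path, in electronic energy at ωB97X-D/def2-TZVP//B3LYP-D3(BJ)/def2-SVP in the gas phase.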